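`C[C:5](C)=[N+:2]=[N-:8].C[C:4](C)=[CH2:3]`

As drawn, both reactions bring together `C[C:5](C)=[N+:2]=[N-:8]`, whose carbon C5 carries two methyl groups and whose terminal nitrogen is N8, and an alkene with a methylene end, C3, and a substituted end, C4. Two bonds must form, C5-C3 and N8-C4, and the drawn product is a ring of C5, N2, N8, C4 and C3. C3-C4 drops to a single bond, and C5-N2 drops to a single bond as well.

C4 carries one methyl group in both alkenes. Its second group is the one change: a methyl group in `[CH2:3]=[C:4](C)C`, a methylsulfonyl group in `C=C(C)S(C)(=O)=O`. The change therefore sits directly on an atom that gains a bond, while C5 and N8 keep the same surroundings in the two diazo partners.

Several questions are open. What does this exchange on C4 do to the barrier? How far have the forming bonds come at each transition state, and how evenly do the bonds change? What charge do the two alkene carbons bear? Where does each step end?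

Throughout, barriers are counted from the separated molecules; unless something else is named they are given in electronic energy, in the gas phase, at ωB97M-V/def2-TZVP//B3LYP-D3(BJ)/def2-SVP. In the calculation, from the methyl member to the methylsulfonyl member the barrier in electronic energy above the separated molecules at ωB97M-V/def2-TZVP//B3LYP-D3(BJ)/def2-SVP in the gas phase goes down by 7.8 kcal/mol, from 13.6 kcal/mol to 5.8 kcal/mol.

For the transition states, bond orders are Wiberg bond orders in the IAO basis and charges are IAO charges, at B3LYP-D3(BJ)/def2-SVP. As for position along the path, the transition state is early in both members. The new group stands on C4. The bond to ask about next is N8-C4, beside its partner C5-C3: what share of their change have they made, and what charge rests on the atoms that the diazo partner brings to them? On these points, the two members are about the same in the mean share of their change in bond order that the two forming bonds have made, the charge on C5 and the charge on N8, all at the transition state.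

And the alkene carbons? At C4, the atom that bears the exchanged group, the charge on C4 at the transition state of the methyl member, 0.02 e, is more positive than that at the transition state of the methylsulfonyl member, -0.24 e. At the methylene end, the charge on C3 at the transition state of the methyl member, -0.32 e, is more negative than that at the transition state of the methylsulfonyl member, -0.29 e.

How evenly do the bonds change across the step? Here the calculation gives a direct comparison: the synchronicity at the transition state of the methyl member, 0.90, is larger than that at the transition state of the methylsulfonyl member, 0.81.

At the end of the step stand the ring products `CC1(C)CC(C)(C)N=N1` and `CC1(C)C[C@](C)(S(C)(=O)=O)N=N1`, and for these the reaction energy in electronic energy between the separate, relaxed molecules of the two sides at ωB97M-V/def2-TZVP//B3LYP-D3(BJ)/def2-SVP in the gas phase for the methylsulfonyl member, -46.3 kcal/mol, is lower than that for the methyl member, -43.8 kcal/mol.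

Beside the first pair of computed barriers stands a second one, and here the barrier in electronic energy above the separated molecules at B3LYP-D3(BJ)/def2-SVP in the gas phase for the methylsulfonyl member, 1.3 kcal/mol, is lower than that for the methyl member, 10.5 kcal/mol.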